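As drawn, the reactant `C[n:6]1[c:8](N)[cH:3][nH][c:1]1=O` is a five-membered ring. N6 carries a methyl group and is bonded to two ring carbons, C1 and C8. C1 bears the carbonyl oxygen and is also bonded to the ring nitrogen that carries a hydrogen. C8 bears an amino group and is joined to C3, a ring carbon with one hydrogen, which in turn is bonded to that same ring nitrogen. In the product `C/[N:6]=[C:8](\N)[CH:3]1N[C:1]1=O`, C1, C3 and this nitrogen make up a three-membered ring that keeps the carbonyl group, and C3 carries a side chain built from C8, its amino group and the methylated N6. To get from one to the other, C1-C3 forms and N6-C1 breaks. In the drawn product N6-C8 rises to a double bond, and C8-C3 drops to a single bond. The reacting atoms C1, N6, C8 and C3 form a ring of four atoms at the transition state.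

From the structures one would expect a difficult step. The forecaster reasoned that the reactant gives up the delocalisation of its ring for a small lactam ring whose amide nitrogen could not conjugate properly. It reasoned that the methyl and amino groups would help the product side chain but could not compensate for that loss. The forecaster concluded that the transition state should come late on the path and should look like the product. The forecaster pictured the acyl carbon loosening from N6 at the outset, since the nitrogen could pass the released electrons into the new double bond to C8. It thought that C3 would have no appetite for a new bond until C1 had pulled away. The path was therefore expected to show two distinguishable phases through one transition state. The forecaster argued that the acyl carbon would have to pass through a poorly bonded bridged geometry, so the barrier should lie above that of ordinary isomerisations.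

Two conventions are needed to follow the computed path. For the energies, barriers are counted from the minimum at the reactant end of the path; unless something else is named they are given in electronic energy, in the gas phase, at B3LYP-D3(BJ)/def2-SVP. For the bonding, by bond order is meant the Wiberg bond order in the IAO basis, by charge the IAO charge.

The place to look near the start of the stretch is the pair of contacts that C1 makes across the ring: at 4% of the stretch of the path in which the bonds change the electronic energy at B3LYP-D3(BJ)/def2-SVP in the gas phase is 47.0 kcal/mol above the minimum at the reactant end of the path, with C1-C3 at 2.17 Å (bond order 0.02), N6-C1 at 1.50 Å (0.94). The next thing to watch is how C1 stands between N6 and C3 further along. In the middle region, at 51% of that stretch the energy is 74.2 kcal/mol, with C1-C3 at 1.96 Å (bond order 0.25), N6-C1 at 1.97 Å (0.43).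

Where does the saddle point lie? According to the calculation, the transition state comes at 61% of the stretch of the path in which the bonds change. On its position: the blind forecast that the transition state would be late does not hold: judged by how far the bond changes have come, the transition state is central.

Do the two bonds at C1 change one after the other? The calculation finds that N6-C1 reaches half of its change at 41% of the stretch of the path in which the bonds change, whereas C1-C3 reaches half of its change at 66% of that stretch. The blind forecast that N6-C1 would change before C1-C3 along the path holds: along the path N6-C1 changes before C1-C3. As to the form of the path, the forecast that the path would run in two stages does not hold: the path has a single stage.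

How high is the top? The path's own level yields a barrier in electronic energy above the minimum at the reactant end of the path at B3LYP-D3(BJ)/def2-SVP in the gas phase that comes to 75.9 kcal/mol. A single-point energy on the same geometries gives a barrier in electronic energy above the minimum at the reactant end of the path at ωB97M-V/def2-TZVP//B3LYP-D3(BJ)/def2-SVP in the gas phase that comes to 75.6 kcal/mol. Regarding the height, the blind forecast of 72.0 kcal/mol for the barrier in electronic energy above the minimum at the reactant end of the path at B3LYP-D3(BJ)/def2-SVP in the gas phase lies 3.9 kcal/mol under the calculated value.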